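I start with what is drawn. One partner is `C/[N+:3]([O-:2])=[CH:9]/C1CC1`. N3 carries a methyl group and a formal positive charge, O2 carries the negative charge, and C9 carries a cyclopropyl ring and one hydrogen. The other partner is `COC(=O)[C:4]#[C:5]C(F)(F)F`. C4 bears the methyl ester group, C5 bears the trifluoromethyl group, and a triple bond joins them. The product is `COC(=O)[C:4]1=[C:5](C(F)(F)F)[O:2][N:3](C)[C@H:9]1C1CC1`. I read the changes off the drawing. C9-C4 forms. O2-C5 forms. C9-N3 drops to a single bond. C4-C5 drops to a double bond. The reacting atoms O2, N3, C9, C4 and C5 make up a ring of five atoms at the transition state.

How high is the climb? The forecaster reasoned that two withdrawing groups on the alkyne would give it a low-lying empty orbital for the other partner to donate into. It reasoned that this should bring the barrier down against a plain alkyne. It also expected that bending the linear alkyne and the other partner toward the transition geometry would still cost energy. For the reaction energy, the forecaster argued that trading pi bonds for two sigma bonds should release energy strongly, and it thought the second pi bond of an alkyne to be weak.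

Now I need a convention for every energy that comes next: barriers are counted from the separated molecules; unless something else is named they are given in electronic energy, in the gas phase, at ωB97M-V/def2-TZVP//B3LYP-D3(BJ)/def2-SVP. For this saddle point I get a barrier of 0.5 kcal/mol in electronic energy above the separated molecules at ωB97M-V/def2-TZVP//B3LYP-D3(BJ)/def2-SVP in the gas phase. On the height of the climb, the blind forecast of 13.0 kcal/mol for the barrier in electronic energy above the separated molecules at ωB97M-V/def2-TZVP//B3LYP-D3(BJ)/def2-SVP in the gas phase lies 12.5 kcal/mol over the calculated value. For the whole step the calculation finds a -59.6 kcal/mol reaction energy in electronic energy between the separate, relaxed molecules of the two sides at ωB97M-V/def2-TZVP//B3LYP-D3(BJ)/def2-SVP in the gas phase. The blind forecast of -42.0 kcal/mol for the reaction energy in electronic energy between the separate, relaxed molecules of the two sides at ωB97M-V/def2-TZVP//B3LYP-D3(BJ)/def2-SVP in the gas phase lies 17.6 kcal/mol over the calculated value.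

I move the starting point of the count. The two partners form a complex on the way in, and from there the same saddle point means a barrier of 9.1 kcal/mol in electronic energy above the complex of the two partners at ωB97M-V/def2-TZVP//B3LYP-D3(BJ)/def2-SVP in the gas phase. At the level of the geometry itself, counted from the complex of the two partners the barrier in electronic energy at B3LYP-D3(BJ)/def2-SVP in the gas phase is 12.1 kcal/mol higher than counted from the separated molecules. Keep basis-set superposition in mind: with a double-zeta basis, partners that sit close use each other's basis functions, so the complex and the saddle point both come out a few kcal/mol too low relative to the separated molecules.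

I keep the geometries and change the level. Side by side, on the geometries optimised at B3LYP-D3(BJ)/def2-SVP, the saddle point's and those of the minima on both sides, the barrier in electronic energy above the separated molecules in the gas phase comes to -3.4 kcal/mol at B3LYP-D3(BJ)/def2-SVP, 2.2 kcal/mol at B3LYP-D3(BJ)/def2-TZVP, -0.1 kcal/mol at PBE0-D3(BJ)/def2-TZVP and 0.5 kcal/mol at ωB97M-V/def2-TZVP. Against the geometry's own level, going from B3LYP-D3(BJ)/def2-SVP to B3LYP-D3(BJ)/def2-TZVP//B3LYP-D3(BJ)/def2-SVP, in electronic energy in the gas phase, raises the barrier, counted from the separated molecules, by 5.6 kcal/mol. With the other functional, going from B3LYP-D3(BJ)/def2-SVP to PBE0-D3(BJ)/def2-TZVP//B3LYP-D3(BJ)/def2-SVP, in electronic energy in the gas phase, raises the barrier, counted from the separated molecules, by 3.3 kcal/mol.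

I close with the medium. For acetonitrile, going from the gas phase to a conductor-like polarizable continuum model of acetonitrile at B3LYP-D3(BJ)/def2-SVP, in electronic energy, raises the barrier, counted from the separated molecules, by 1.2 kcal/mol. For toluene, going from the gas phase to the SMD (solvation model based on density) continuum model of toluene at B3LYP-D3(BJ)/def2-SVP, in electronic energy, raises the barrier, counted from the separated molecules, by 1.2 kcal/mol.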